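The two partners are `O=[CH:9]O` and `C[NH:4]C`. In the acid, C9 carries a doubly bonded oxygen, a hydroxyl group and the hydrogen H9. In the amine, N4 carries two methyl groups and the hydrogen H4. The products are `CN(C)C(=O)O` and `[H][H]`.

Which bonds have to change? N4-C9 forms and H4-H9 forms. C9-H9 breaks and N4-H4 breaks. The four reacting atoms N4, C9, H9 and H4 make up a ring of four atoms at the transition state.

What would one expect from the drawing alone? The forecaster reasoned that the two hydrogens must come close while each is still partly tied to its heavy atom, and it reasoned that a four-membered arrangement makes this costly. It expected the methyl groups on nitrogen to help the attack on carbon, but it thought that this could not remove the basic cost. The barrier should therefore be very high.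

On the sequence, the forecaster argued that nitrogen would take on positive character as it binds carbon, so that its hydrogen should become proton-like and loosen soon. The bond from carbon to its hydrogen would have to release a hydride, and the forecaster judged it the stubborn one that should give way only at the top. The transition state was therefore expected to be late. The path should show two stages within one barrier: attack with proton migration, then departure of the hydride.

Two conventions are needed for the walk along the path. For the energies, energies are given in electronic energy at B3LYP-D3(BJ)/def2-SVP in the gas phase, unless something else is named, and a barrier is counted from the complex of the two partners. For the bonds, charges are IAO charges and bond orders are Wiberg bond orders in the IAO basis.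

Where do the four atoms stand in the middle of the stretch? The thing to look at is each hydrogen and its distance to its own heavy atom and to the other hydrogen. In the computed path, 52% into the stretch of the path in which the bonds change, the electronic energy at B3LYP-D3(BJ)/def2-SVP in the gas phase stands at 53.1 kcal/mol above the complex of the two partners; H4-H9 is 1.65 Å long (bond order 0.04), N4-C9 is 1.62 Å long (0.66), C9-H9 is 1.62 Å long (0.53), N4-H4 is 1.03 Å long (0.81).

Where is the top? In the calculation, the transition state comes at 65% of the stretch of the path in which the bonds change. On its position, the blind forecast that the transition state would be late does not hold: judged by how far the bond changes have come, the transition state is central.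

How high is the top? The path passes over a 63.4 kcal/mol barrier in electronic energy above the complex of the two partners at B3LYP-D3(BJ)/def2-SVP in the gas phase. On the same geometries the second level gives a 67.0 kcal/mol barrier in electronic energy above the complex of the two partners at ωB97M-V/def2-TZVP//B3LYP-D3(BJ)/def2-SVP in the gas phase. The blind forecast of 65.0 kcal/mol for the barrier in electronic energy above the complex of the two partners at B3LYP-D3(BJ)/def2-SVP in the gas phase came out 1.6 kcal/mol too high, which counts as a hit.

Do the bonds change one after the other? For the two bonds that form, along the path N4-C9 changes before H4-H9. For the two bonds at nitrogen, along the path N4-H4 lags behind N4-C9. As to the two bonds that break, the blind forecast that N4-H4 would change before C9-H9 along the path has the numbers leaning against it: they put C9-H9 ahead, though not by enough on every measure for a firm call. Regarding the shape of the path, the forecast that the path would run in two stages does not hold: along the path the bonds change in one stage.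

What remains at the product end? Here the pair of hydrogens and the new link from nitrogen to carbon are the things to look at. The calculation finds that 99% into the stretch of the path in which the bonds change, the electronic energy at B3LYP-D3(BJ)/def2-SVP in the gas phase stands at 13.4 kcal/mol above the complex of the two partners; H4-H9 is 0.78 Å long (bond order 0.93), N4-C9 is 1.44 Å long (1.03), C9-H9 is 2.61 Å long (0.00), N4-H4 is 1.92 Å long (0.05).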